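`C[C:2]1=[C:9](N)[CH:6](N)[N:1]=[N:3]1`

One bond has to break: C6-N1. No new bond forms in this step. The reactant `C[C:2]1=[C:9](N)[CH:6](N)[N:1]=[N:3]1` is a five-membered ring in which C6 carries an amino group and a hydrogen and is joined to N1 on one side and to C9 on the other. The product `C[C:2](=[N+:3]=[N-:1])/[C:9](N)=[CH:6]/N` is an open chain.

What happens to the rest of the ring atoms once the ring opens? In the drawn structures C6-C9 and C2-N3 rise to double bonds, and C9-C2 drops to a single bond. N1 becomes the terminal atom of a diazo group that stays attached to C2 through N3, with a formal positive charge on N3 and a formal negative charge on N1. The methyl group remains on C2, and the two amino groups remain on C9 and C6.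

How high is the saddle point between ring and chain? A convention comes before any energy: energies are given in electronic energy at B3LYP-D3(BJ)/def2-SVP in the gas phase, unless something else is named, and a barrier is counted from the minimum at the reactant end of the path. For the ring opening the calculation finds a 29.4 kcal/mol barrier in electronic energy above the minimum at the reactant end of the path at B3LYP-D3(BJ)/def2-SVP in the gas phase.

Where does the open chain lie against the ring? The same optimised minima give a reaction energy in electronic energy between the minima at the two ends of the path at B3LYP-D3(BJ)/def2-SVP in the gas phase that comes to 14.2 kcal/mol.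

What do the other levels say, taken as single points on these geometries? With the next one in turn, the opening has a 37.4 kcal/mol barrier in electronic energy above the minimum at the reactant end of the path at M06-2X/def2-TZVP//B3LYP-D3(BJ)/def2-SVP in the gas phase. As for the difference, set against B3LYP-D3(BJ)/def2-SVP, M06-2X/def2-TZVP//B3LYP-D3(BJ)/def2-SVP raises the barrier, counted from the minimum at the reactant end of the path, by 8.1 kcal/mol, both in electronic energy in the gas phase. The chain and the ring are then separated by a reaction energy in electronic energy between the minima at the two ends of the path at M06-2X/def2-TZVP//B3LYP-D3(BJ)/def2-SVP in the gas phase that comes to 15.8 kcal/mol.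

And the remaining level? Here the computed result is a 38.6 kcal/mol barrier in electronic energy above the minimum at the reactant end of the path at ωB97M-V/def2-TZVP//B3LYP-D3(BJ)/def2-SVP in the gas phase. Set against B3LYP-D3(BJ)/def2-SVP, ωB97M-V/def2-TZVP//B3LYP-D3(BJ)/def2-SVP raises the barrier, counted from the minimum at the reactant end of the path, by 9.2 kcal/mol, both in electronic energy in the gas phase. For the two ends of the path this comes with a reaction energy in electronic energy between the minima at the two ends of the path at ωB97M-V/def2-TZVP//B3LYP-D3(BJ)/def2-SVP in the gas phase that comes to 19.5 kcal/mol.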